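Which bonds change in `[CH3:4][C:2](C)([O:6][C:1](N(c1n(-c2ccccc2)c(=O)c2cnn(-c3ccccc3)c2n1)[C@H]1C(=S)S/C(C1=O)=C/c1ccc(c(OC)c1)OC)=[O:9])C>>c1cc(ccc1)-n1ncc2c(=O)n(c(nc21)N([C:1](=[O:6])[OH:9])[C@H]1C(=S)S/C(=C/c2cc(c(cc2)OC)OC)C1=O)-c1ccccc1.[C:2](C)(C)=[CH2:4]`, what does the transition state look like, and what is the barrier?

Read from the drawn structures, C1 is a carbonyl carbon: it bears O9 as its double-bonded oxygen, O6 as its single-bonded oxygen, and a nitrogen. That nitrogen also carries a fused ring system with two phenyl groups, and a ring carbon flanked by a ketone and a thiocarbonyl group. O6 is bonded to C2, a tertiary carbon with three methyl groups. One of these methyl groups is C4, and H4 is one of its hydrogens.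

The drawn products settle which bonds must change. O9-H4 forms, while O6-C2 and C4-H4 break. C1-O9 drops to a single bond, C1-O6 rises to a double bond and C2-C4 becomes double. The two products are isobutene, which holds C2 and C4, and the molecule in which the former H4 sits on O9.

This is a loss of isobutene from a tert-butyl carbamate.

The forecaster reasoned that the ring system and the flanked ring carbon would leave the nitrogen lone pair less available to the carbonyl group. The departing carbamate should then be a better leaving group, and that should lower the barrier. The forecaster reasoned that the same withdrawal would make O9 less basic, which would partly offset the gain. The forecaster also reasoned that the tertiary carbon C2 would stabilise positive charge and make the methyl hydrogen acidic. The forecaster expected H4 to sit nearly symmetric between C4 and O9, with C4-H4 clearly stretched.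

For the two bonds that break, the computation shows O6-C2 measuring 1.47 Å at the start of the path and C4-H4 at 1.09 Å at the path's reactant end. The bond that forms has O9-H4 at 0.98 Å at the product end.

Now the saddle point. The optimised structure has an O9-H4 distance of 1.45 Å in the transition structure. The guess of 1.32 Å for O9-H4 was 0.13 Å too short. The hydrogen's other bond appears as C4-H4 at 1.23 Å at the saddle point. The guess of 1.30 Å for C4-H4 was 0.07 Å too long. The carbon-oxygen bond that breaks appears as O6-C2 at 2.27 Å in the transition state.

What of the bond orders? The bond orders are Wiberg values, taken from GFN2-xTB. The three bonds that form or break come to O9-H4 with a bond order of 0.25 in the transition state, O6-C2 with a bond order of 0.14 and C4-H4 with a bond order of 0.56. Three bonds drawn as changing between single and double come to C1-O9 with a bond order of 1.40, C1-O6 with a bond order of 1.50 and C2-C4 with a bond order of 1.36.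

That leaves the energies. The coordinates and energies stem from a neural network potential, OrbMol v2. The potential was built to copy ωB97M-V/def2-TZVPD. A small network taught on like steps at the potential's target DFT level corrected each electronic energy. Barriers start from the minimum on the reactant side, in gas-phase free energy (298 K and 1 atm, low modes after Grimme). This step has a barrier that comes to 34.1 kcal/mol. The blind forecast of 33.0 kcal/mol for the barrier came out 1.1 kcal/mol too low. For the two products, the computation returns a 9.4 kcal/mol reaction energy between the path's two minima, with the products together as one complex. The barrier is that of one starting conformer. The thermal terms were taken from the potential without the correction.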